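`C[C:3]([CH3:7])=[CH:9]/[CH:1]=[N:5]/Cc1ccccc1>>C[C:3](=[CH2:7])/[CH:9]=[CH:1]\[NH:5]Cc1ccccc1`

`C[C:3]([CH3:7])=[CH:9]/[CH:1]=[N:5]/C1CC1>>C[C:3](=[CH2:7])/[CH:9]=[CH:1]\[NH:5]C1CC1`

One class holds both reactions shown: taken from left to right as drawn, either one is a [1,5] sigmatropic shift of hydrogen from a methyl group, cis to the imine carbon and facing the lone pair of nitrogen, to the nitrogen of a 1-azadiene, giving a dienamine.

The benzyl member and the cyclopropyl member have one labelled chain in common, running through C7, C3, C9, C1 and N5, and both carry the hydrogen H7. On the left-hand side of each stands an imine: N5 is doubly bonded to C1, C3 is doubly bonded to C9, and H7 is bonded to C7, the carbon of a methyl group. On the right-hand side of each stands a dienamine, with the former H7 on N5 and with C7 as a terminal methylene carbon. H7-N5 is a new bond on the right-hand side, and H7-C7 is lost. C7-C3 and C9-C1 are double bonds there, where the left-hand side has single bonds; C3-C9 and C1-N5, double on the left-hand side, are single bonds on the right-hand side. The one group changed is the substituent on N5. In the benzyl member a methylene carbon is bonded to N5 and the phenyl ring stands one bond beyond it; in the cyclopropyl member a carbon of the three-membered ring is bonded directly to N5. On each side the group stands on N5, an atom whose bonds change: on the imine nitrogen at the left, and at the right on the nitrogen that also bears the former H7.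

For both members the reaction energy is taken between the reactant and the product, each at its lowest located minimum, right-hand side less left-hand side; lower means further towards the negative; at 1.0 kcal/mol or less apart, two reaction energies are too close to call; gas phase and electronic energy are common to the four reaction energies; the four numbers rest on the structures optimised at B3LYP-D3(BJ)/def2-SVP.

At B3LYP-D3(BJ)/def2-SVP, 2.6 kcal/mol is computed as the reaction energy of the benzyl member, 6.0 kcal/mol as that of the cyclopropyl member; the difference comes to 3.4 kcal/mol, and the lower value belongs to the benzyl member.

The benzyl member has a reaction energy of 2.3 kcal/mol at B3LYP-D3(BJ)/def2-TZVP, the cyclopropyl member one of 6.5 kcal/mol, so that the benzyl member lies 4.2 kcal/mol lower.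

Subtracting the benzyl member's reaction energy from the cyclopropyl member's gives the energy of a formal exchange: the cyclopropyl member's reaction forwards, the benzyl member's backwards.

Putting B3LYP-D3(BJ)/def2-TZVP in place of B3LYP-D3(BJ)/def2-SVP shifts the benzyl member's reaction energy by -0.3 kcal/mol and the cyclopropyl member's by +0.5 kcal/mol; the difference reads +3.4 kcal/mol at B3LYP-D3(BJ)/def2-SVP and +4.2 kcal/mol at B3LYP-D3(BJ)/def2-TZVP and so changes by 0.8 kcal/mol.

The count for this class covers 57 pairs built from 46 reactions: a pair's difference changes by a median of 0.2 kcal/mol, against 0.3 kcal/mol for a reaction energy alone, both as sizes; in eight pairs out of ten the change is 0.8 kcal/mol or less; 50 pairs can be ranked at B3LYP-D3(BJ)/def2-SVP, and at B3LYP-D3(BJ)/def2-TZVP the ranking is unchanged in 46, reversed in none and lost, as too close, in 4; this pair was itself counted.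

In the case of one more pair from this class, the difference at B3LYP-D3(BJ)/def2-SVP serves as the estimate at B3LYP-D3(BJ)/def2-TZVP, to within 0.8 kcal/mol eight times out of ten; the ranking is kept in 46 of 50 ranked pairs; single reaction energies are shifted more, but less than twice as much: 0.3 kcal/mol against 0.2 kcal/mol in the median; what is measured is the change of level, not the error of either level.

Held against that rule, this pair's difference changes by 0.8 kcal/mol, within the rule's 0.8 kcal/mol; the ranking is the same both times: the benzyl member lies lower at B3LYP-D3(BJ)/def2-SVP and at B3LYP-D3(BJ)/def2-TZVP.

How often such an estimate holds was counted on some computed cases of the class; for further cases it may hold less often.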